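What does the step `CC(C)O[C:8](/[CH:2]=[N:5]/C)=[N+:1]=[N-:7]>>CC(C)O[c:8]1[cH:2][n:5](C)[n:7][n:1]1` do to its labelled atoms, and how high is its barrier? An isopropoxy group sits on C8, which also carries the diazo unit, with N1 bound to C8 and N7 at the open end of the chain. C2 bears one hydrogen and links C8 to N5, the imine nitrogen, which bears a methyl group. As drawn, from left to right, this step is a ring closure of an alpha-diazoimine to a 1,2,3-triazole. The reactant is drawn with a formal positive charge on N1 and a formal negative charge on N7, and with the imine double bond between C2 and N5. The one new bond is N5-N7, which joins the terminal diazo nitrogen to the imine nitrogen and closes a five-membered ring of C8, C2, N5, N7 and N1. This ring is drawn neutral, with no formal charges. Written with alternating bonds, N5-C2 and C8-N1 drop to single bonds and C2-C8 rises to a double bond. N5 now has three neighbours: the methyl carbon, C2 and N7. Both barriers are electronic energies in the gas phase, counted from the reactant at its lowest located minimum, on geometries from B3LYP-D3(BJ)/def2-SVP. The barrier of this step: 10.2 kcal/mol at M06-2X/def2-TZVP; 8.6 kcal/mol at ωB97M-V/def2-TZVP; the move, -1.6 kcal/mol. The 80 steps of its class computed alike show -2.4 kcal/mol in the median for that change, eight of ten between -3.0 kcal/mol and -1.9 kcal/mol: this step lies over the upper end of that span. To estimate the barrier at ωB97M-V/def2-TZVP of a next step computed alike, take its barrier at M06-2X/def2-TZVP, add the median of the class and keep 0.6 kcal/mol as allowance; eight of ten or more of the counted steps lay inside. If nothing is added, this step's barrier at M06-2X/def2-TZVP is 1.6 kcal/mol off the one at ωB97M-V/def2-TZVP; the sum with the median, 7.8 kcal/mol, is 0.8 kcal/mol off, outside the allowance. This step belongs to the 80 steps counted.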